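Which bonds change when this ylide meets this alkyne, and how high is the barrier of the step?

Start with what the drawing puts on the reacting atoms: `C/[N+:2]([CH2-:6])=[CH:3]\c1ccccc1.CC(=O)[C:7]#[CH:5]>>CC(=O)[C:7]1=[CH:5][C@H:3](c2ccccc2)[N:2](C)[CH2:6]1`.

The step drawn here, read from left to right, is a 1,3-dipolar cycloaddition of an azomethine ylide to an alkyne.

In the ylide, `[CH2-:6]/[N+:2](C)=[CH:3]/c1ccccc1`, three atoms take part. N2 stands in the middle, with a methyl group and a formal positive charge. On one side of it lies C3, joined to N2 by a double bond and bearing a hydrogen and a phenyl ring. On the other side lies C6, a methylene end with a formal negative charge, joined to N2 by a single bond. In the alkyne, `[CH:5]#[C:7]C(C)=O`, the triple bond C5-C7 has two different ends: C5 bears a hydrogen, and C7 bears an acetyl group, attached through its carbonyl carbon.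

Two bonds form, and each joins an end of the ylide to an end of the alkyne. C3-C5 forms between the phenyl-bearing carbon and the hydrogen-bearing alkyne carbon. C6-C7 forms between the methylene end and the acetyl-bearing carbon. In the same step, C3-N2 drops to a single bond and C5-C7 drops to a double bond.

The product is a neutral five-membered ring of four carbons and one nitrogen, with one carbon-carbon double bond in it. C3 is a stereocentre carrying its phenyl ring and hydrogen, N2 is a neutral amine nitrogen with its methyl group, and the acetyl group stands on the ring's double bond at C7.

On geometries from B3LYP-D3(BJ)/def2-SVP throughout: electronic energies in the gas phase, with barriers from the complex of the two partners. At B3LYP-D3(BJ)/def2-SVP the saddle point lies 10.9 kcal/mol below the separated molecules and above the complex to which they first bind, 12.1 kcal/mol below them: the barriers here count from that complex. The depth of the complex is no sharp number here: in a double-zeta basis close partners borrow each other's basis functions, and that lowers both the complex and the transition state by a few kcal/mol against the separated molecules. 1.2 kcal/mol at B3LYP-D3(BJ)/def2-SVP, 0.8 kcal/mol at ωB97M-V/def2-TZVP: this step's barrier moves by -0.4 kcal/mol between the two. The class's own record, 137 steps computed alike: a median move of +1.1 kcal/mol, eight of ten from 0.0 kcal/mol to +1.7 kcal/mol: this step lies under the lower end of that span. Add the class's median to a barrier at B3LYP-D3(BJ)/def2-SVP: in eight of ten or more of these steps the sum lay within 1.1 kcal/mol of the barrier at ωB97M-V/def2-TZVP; on a next step of the class allow for as much. For this step the sum did not come within the allowance: 2.3 kcal/mol, 1.5 kcal/mol from its barrier at ωB97M-V/def2-TZVP; with nothing added the two barriers lie 0.4 kcal/mol apart; this step is one of the 137 steps counted.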